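`N#C[C:7]#[N+:2][O-:4].CC(=O)/[CH:5]=[CH:6]/Cl`

Let us put the bonds on the board. Two bonds have to be made: C7-C6 forms and O4-C5 forms. Nothing is broken outright. The partners are `N#C[C:7]#[N+:2][O-:4]` and `CC(=O)/[CH:5]=[CH:6]/Cl`, and the ring we are heading for is `CC(=O)[C@H:5]1[O:4][N:2]=[C:7](C#N)[C@@H:6]1Cl`.

We read the first partner from left to right. A cyano group sits on C7, C7 is drawn with a triple bond to N2, N2 carries the formal positive charge, and O4 carries the negative one. In the second partner C5 bears the acetyl group and C6 bears the chlorine, and the two carbons are drawn with a double bond. In the product C7-N2 drops to a double bond and C6-C5 drops to a single bond. The reacting atoms C7, N2, O4, C5 and C6 form a ring of five atoms at the transition state, and the acetyl carbonyl group there is s-cis to the reacting C6-C5 double bond. In the drawn product we see that the chlorine-bearing carbon has ended up next to C7, and the acetyl-bearing carbon next to O4.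

So what do we want to know? Where along the path does the transition state lie? How high is it? And how do the two new contacts stand at points along the way?

We need conventions in place, so we write them in the corner of the board: bond orders are Wiberg bond orders in the IAO basis, and unless something else is named, an energy here is an electronic energy at B3LYP-D3(BJ)/def2-SVP in the gas phase, and a barrier is counted from the complex of the two partners.

Now we walk from the reactant end. As to its overall form, the path runs in one stage. What we look at on the way up are the two gaps, carbon to carbon and oxygen to carbon, and the energy that goes with them: at 26% of the stretch of the path in which the bonds change the electronic energy at B3LYP-D3(BJ)/def2-SVP in the gas phase is 15.6 kcal/mol above the complex of the two partners, with C7-C6 at 2.19 Å (bond order 0.27), O4-C5 at 2.38 Å (0.17).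

Where is the top from here? In the calculation the transition state lies at 30% of the stretch of the path in which the bonds change, and judged by how far the bond changes have come, the transition state is early. For the height, the computed path has a 15.8 kcal/mol barrier in electronic energy above the complex of the two partners at B3LYP-D3(BJ)/def2-SVP in the gas phase. On the same geometry the second level gives an 18.0 kcal/mol barrier in electronic energy above the complex of the two partners at ωB97M-V/def2-TZVP//B3LYP-D3(BJ)/def2-SVP in the gas phase.

How does each new bond mark its own progress? For the carbon-carbon contact C7-C6 is half changed at 40% of the stretch of the path in which the bonds change, and for the oxygen-carbon contact O4-C5 is half changed at 55% of that stretch.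

Then we go over to the product side and look at the same two distances again, now with the five-membered ring taking the form of the drawn product: at 76% of the stretch of the path in which the bonds change the electronic energy at B3LYP-D3(BJ)/def2-SVP in the gas phase is 10.5 kcal/mol below the complex of the two partners, with C7-C6 at 1.58 Å (bond order 0.92), O4-C5 at 1.93 Å (0.64).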